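What could the forecaster see? Two drawn reactants, `C[C:1](C)([C:7]#N)[CH3:3]` and `N[N:5]=[CH2:2]`, two drawn products, `C[C:1](C)=[CH2:3]` and `N#[C:7][N:5](N)[CH3:2]`, the list of bonds that change, and the method. It saw no length, no bond order and no energy from the calculation.

What do the drawings themselves say? In the reactant C1 bears two methyl groups, the cyano carbon C7 and the methyl carbon C3, which bears H3. In the other reactant N5 bears an amino group and is doubly bonded to the methylene carbon C2. Between reactants and products C3-H3 breaks and C1-C7 breaks. H3-C2 forms and C7-N5 forms. C1-C3 rises to a double bond, and C2-N5 drops to a single bond. The reacting atoms C1, C3, H3, C2, N5 and C7 make up a ring of six atoms at the transition state.

How high did the forecaster think the barrier would be? It reasoned that shifting a cyano group as a bound unit would be awkward, because C7 would have to bind partly to C1 and to N5 at once. The forecaster argued further that the hydrogen would have to come from an unactivated methyl group. It thought that the lone pair on N5 and the tertiary C1 might ease the step somewhat. The forecaster concluded that the barrier should be very high all the same, in the range it assumed for group transfers with a migrating carbon.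

What did it think of the hydrogen between the two carbons? The forecaster reasoned that C2 would turn carbanion-like as N5 attacked C7, and that C3 would turn acidic as C1 took on positive charge. It expected the hydrogen to be less shifted than the cyano group at the saddle point. The forecaster inferred that C3-H3 should be the shorter of the two partial bonds and H3-C2 the longer.

What look did it expect of the transition state? The forecaster assumed a reaction energy near zero and both bonds to hydrogen about evenly shared, so it expected a central transition state.

The saddle point and the energies are the RGD1 data set's: electronic energies at B3LYP-D3/TZVP in the gas phase, each side as the set optimised it, each molecule on its own. The set assigned the saddle point to this reaction with a trained classifier and reports no path followed from it at a DFT level. Bond orders (Wiberg, IAO basis) and IAO charges are ours, at B3LYP-D3(BJ)/def2-SVP on the set's geometries.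

Where does the hydrogen sit at the saddle point? The optimised structure has C3-H3 measuring 1.30 Å at the transition state. On this breaking bond: the forecast of 1.33 Å for C3-H3 is 0.03 Å longer than the calculated value and counts as a hit. To the carbon that receives the hydrogen, the geometry shows H3-C2 measuring 1.36 Å. The forecast of 1.48 Å for H3-C2 is 0.12 Å longer than the calculated value and counts as a hit.

Where does the cyano carbon sit? The same structure has C1-C7 measuring 1.89 Å and C7-N5 measuring 1.52 Å.

How strong are these four partial bonds? For the two bonds that form, the bond order of C7-N5 at the transition state, 0.86, is larger than that of H3-C2, 0.43. For the two that break, the bond order of C3-H3 at the transition state, 0.51, and that of C1-C7, 0.54, are about the same. The two bonds that change only in order show a C1-C3 bond order of 1.25 at the transition state and a C2-N5 bond order of 1.28.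

How far has each bond come? For the hydrogen, C3-H3 has made 47% of its change in bond order, and H3-C2 has made 45% of its change in bond order. For the cyano group, C1-C7 has made 47% of its change in bond order, and C7-N5 has made 71% of its change in bond order. On average the four forming and breaking bonds stand at 52% of their change in bond order. The analysis also yields a synchronicity of 0.88 at the transition state. As to the look of the saddle point, the blind forecast that the transition state would be central holds: this is a central transition state.

What of the two sides in energy? The calculation gives a reaction energy of 16.4 kcal/mol. At this level, with each molecule on its own, the reaction is more uphill than the forecaster assumed. For the way back it has a 62.9 kcal/mol reverse barrier above the separate products.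

How high is the climb in the forward direction? It comes out as a barrier of 79.3 kcal/mol above the separate reactants. Against that number, the blind forecast of 85.0 kcal/mol for the barrier lies 5.7 kcal/mol over the calculated value.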